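The bonds to account for in `CO[C@H:2]1[CH2:3][N:4](C)[C:6]1=O>>CO[CH:2]=[CH2:3].C[N:4]=[C:6]=O` are C2-C6 and C3-N4, and both break. As drawn, from left to right, this step is a [2+2] cycloreversion of a beta-lactam to an alkene and an isocyanate. The reactant is a four-membered ring made up of C2, C3, N4 and C6, with an amide link between N4 and C6. C2 is a stereocentre and carries a methoxy group and one hydrogen; C3 is a ring methylene carbon; N4 bears a methyl group; C6 is the carbonyl carbon, with its oxygen outside the ring. In the products C2-C3 rises to a double bond, making methyl vinyl ether with C3 as its terminal methylene and no stereocentre at C2, and N4-C6 rises to a double bond, making methyl isocyanate, in which C6 is doubly bonded to both nitrogen and oxygen. Counted from the reactant at its lowest located minimum: electronic energies, gas phase, geometries from B3LYP-D3(BJ)/def2-SVP throughout. The barrier of this step: 58.1 kcal/mol at B3LYP/def2-SVP; 57.8 kcal/mol at B3LYP-D3(BJ)/def2-SVP; the move, -0.3 kcal/mol. For that change the class's median is 0.0 kcal/mol over 43 steps computed alike; eight of ten lie between -0.4 kcal/mol and +0.3 kcal/mol; this step lies inside that span. A small median move, 0.0 kcal/mol: the allowance is what to mind; take the barrier at B3LYP/def2-SVP of a next step computed alike and add the median of its class; the barrier at B3LYP-D3(BJ)/def2-SVP should lie within 0.4 kcal/mol of that: of the steps counted, eight of ten or more bear that out. This step's own barriers, 58.1 kcal/mol at B3LYP/def2-SVP and 57.8 kcal/mol at B3LYP-D3(BJ)/def2-SVP, differ by 0.3 kcal/mol; the class's median added gives a sum of 58.1 kcal/mol, 0.3 kcal/mol away: within the allowance. This step is itself among the 43 steps counted.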